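The 2-fluorophenyl member: `[CH:5]#[N+:4][S-:6].C[C:3](C)=[CH:9]c1ccccc1F>>C[C:3]1(C)[CH:5]=[N:4][S:6][C@@H:9]1c1ccccc1F`

The cyanomethyl member: `[CH:5]#[N+:4][S-:6].C[C:3](C)=[CH:9]CC#N>>C[C:3]1(C)[CH:5]=[N:4][S:6][C@@H:9]1CC#N`

The two reactions shown share their class: either one, taken from left to right as drawn, is a 1,3-dipolar cycloaddition of a nitrile sulfide to an alkene.

Same in both: the left-hand side holds the nitrile sulfide `[CH:5]#[N+:4][S-:6]`, a chain of C5, N4 and S6 with the formal positive charge on N4 and the formal negative charge on S6. Beside it stands an alkene whose C3 carries two methyl groups and whose C9 carries one hydrogen and the group that varies. The right-hand side of each reaction is one molecule, with a five-membered ring and no formal charges. Its ring atoms in order: C3, C5, N4, S6, C9, and back to C3.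

Two bonds are new on the right: C5-C3 forms and S6-C9 forms. No bond is lost outright. C5-N4, drawn triple on the left, is drawn double on the right, and C3-C9 drops to a single bond.

The one changed group sits directly on C9, an atom whose bonds change: on the alkene carbon on the left, on the ring carbon between S6 and C3 on the right. In the 2-fluorophenyl member it is a benzene ring joined to C9 through one ring carbon, with the fluorine on the neighbouring ring carbon. In the cyanomethyl member it is a methylene joined to C9, and the cyano group stands on that methylene, one atom away from C9.

Lower means further towards the negative; at 1.0 kcal/mol or less apart, two reaction energies are too close to call; structures are not part of the comparison: reactants and products are those optimised at B3LYP-D3(BJ)/def2-SVP for both levels; neither the kind of energy nor the medium changes: each number is an electronic reaction energy in the gas phase; a reaction energy is, for both members, the difference between the separate, relaxed molecules of the two sides, left-hand side subtracted from right-hand side.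

Taken at B3LYP/def2-SVP, the reaction energy is -33.7 kcal/mol in the 2-fluorophenyl member's case and -35.0 kcal/mol in the cyanomethyl member's: the cyanomethyl member is lower in reaction energy by 1.3 kcal/mol.

The reaction energies at B3LYP-D3(BJ)/def2-SVP are -44.1 kcal/mol (the 2-fluorophenyl member) and -44.7 kcal/mol (the cyanomethyl member); the two differ by 0.6 kcal/mol: too close to call.

Subtracting the 2-fluorophenyl member's reaction energy from the cyanomethyl member's gives the energy of a formal exchange: the cyanomethyl member's reaction forwards, the 2-fluorophenyl member's backwards.

The shifts from B3LYP/def2-SVP to B3LYP-D3(BJ)/def2-SVP are -10.4 kcal/mol (the 2-fluorophenyl member) and -9.7 kcal/mol (the cyanomethyl member); the difference between the two changes by 0.7 kcal/mol, from -1.3 kcal/mol to -0.6 kcal/mol.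

From 638 reactions of this class 1,143 pairs were formed and counted: a pair's difference changes by a median of 0.8 kcal/mol, against 10.1 kcal/mol for a reaction energy alone, both as sizes; in eight pairs out of ten the change is 1.9 kcal/mol or less; a lower member can be named at B3LYP/def2-SVP in 887 pairs: at B3LYP-D3(BJ)/def2-SVP the same member is lower in 799, the other in 6, and the call is too close in 82; the pairs counted for the class include this pair.

Looking ahead to the next pair of this class, the difference at B3LYP/def2-SVP is kept as the estimate at B3LYP-D3(BJ)/def2-SVP, with 1.9 kcal/mol either way covering eight cases out of ten; the ranking is kept in 799 of 887 ranked pairs; for a single reaction energy the median shift is 10.1 kcal/mol: at least twice a difference's 0.8 kcal/mol; what is measured is the change of level, not the error of either level.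

In this pair the difference changes by 0.7 kcal/mol, within the rule's 1.9 kcal/mol; the ranking that can be given at B3LYP/def2-SVP, with the cyanomethyl member lower, is too close to call at B3LYP-D3(BJ)/def2-SVP.

How often such an estimate holds was counted on some computed cases of the class; for further cases it may hold less often.

The reaction energies are better taken from ωB97M-V/def2-TZVP, which on the same geometries gives -51.8 kcal/mol for the 2-fluorophenyl member and -52.1 kcal/mol for the cyanomethyl member.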